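Same starting structures on all four paths: the diazo compound `CC(C)(C)OC(=O)[CH:5]=[N+:1]=[N-:8]` and the vinyl sulfide `CS[CH:3]=[CH2:9]`. What differs is how they join. C5 carries the ester group and N8 is the terminal nitrogen of the diazo unit; C3 carries the methylthio group and C9 is the methylene end of the alkene. Two new bonds close a ring of five atoms, and there are two ways to pair the ends. Paths 4 and 3 join C5 to C3 and N8 to C9: `CC(C)(C)OC(=O)[CH:5]=[N+:1]=[N-:8].CS[CH:3]=[CH2:9]>>CS[C@@H:3]1[C@@H:5](C(=O)OC(C)(C)C)[N:1]=[N:8][CH2:9]1`. Paths 2 and 1 join C5 to C9 and N8 to C3: `CC(C)(C)OC(=O)[CH:5]=[N+:1]=[N-:8].CS[CH:3]=[CH2:9]>>CS[C@@H:3]1[N:8]=[N:1][C@H:5](C(=O)OC(C)(C)C)[CH2:9]1`. Either way, C5-N1 drops to a single bond and C3-C9 drops to a single bond. In paths 4 and 3 the two substituted ring carbons end up as neighbours; in paths 2 and 1 the methylene carbon C9 stands between them.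

Within each pair the bonds are the same, and the product's configuration tells the paths apart. Path 4 gives `CS[C@H:3]1[CH2:9][N:8]=[N:1][C@@H:5]1C(=O)OC(C)(C)C` and path 3 gives `CS[C@@H:3]1[CH2:9][N:8]=[N:1][C@@H:5]1C(=O)OC(C)(C)C`, which differ at C3. Path 2 gives `CS[C@H:3]1[CH2:9][C@@H:5](C(=O)OC(C)(C)C)[N:1]=[N:8]1` and path 1 gives `CS[C@H:3]1[CH2:9][C@H:5](C(=O)OC(C)(C)C)[N:1]=[N:8]1`, which differ at C5.

Open questions: how far have the new bonds come at each transition state, how high is each barrier, and does any path stand clear of the others? In each transition state the ester carbonyl group is s-trans to the C5-N1 double bond, with the reacting atoms in a ring of five atoms. By bond order is meant the Wiberg bond order in the IAO basis, at B3LYP-D3(BJ)/def2-SVP.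

Take path 4 now. The saddle point shows 2.25 Å for C5-C3 and 2.12 Å for N8-C9 at the transition state of path 4. C5-C3 stands at 36% of its change in bond order, and N8-C9 stands at 40% of its change in bond order. For the energies, the level is ωB97M-V/def2-TZVP//B3LYP-D3(BJ)/def2-SVP in the gas phase and the energies are given in electronic energy, unless something else is named; a barrier is counted from the separated molecules. Path 4 has a barrier of 18.7 kcal/mol in electronic energy above the separated molecules at ωB97M-V/def2-TZVP//B3LYP-D3(BJ)/def2-SVP in the gas phase on path 4. The ring closure comes with a reaction energy of -33.2 kcal/mol in electronic energy between the separate, relaxed molecules of the two sides at ωB97M-V/def2-TZVP//B3LYP-D3(BJ)/def2-SVP in the gas phase on path 4.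

Path 2 takes the other pairing of ends. Its saddle point shows 2.15 Å for C5-C9 and 2.28 Å for N8-C3 at the transition state of path 2. C5-C9 stands at 41% of its change in bond order, and N8-C3 stands at 33% of its change in bond order. Path 2 has a barrier of 17.4 kcal/mol in electronic energy above the separated molecules at ωB97M-V/def2-TZVP//B3LYP-D3(BJ)/def2-SVP in the gas phase on path 2. Its ring closure comes with a reaction energy of -33.8 kcal/mol in electronic energy between the separate, relaxed molecules of the two sides at ωB97M-V/def2-TZVP//B3LYP-D3(BJ)/def2-SVP in the gas phase on path 2.

Path 3 makes the bonds of path 4. Its saddle point shows 2.29 Å for C5-C3 and 2.10 Å for N8-C9 at the transition state of path 3. C5-C3 stands at 36% of its change in bond order, and N8-C9 stands at 41% of its change in bond order. Path 3 has a barrier of 19.5 kcal/mol in electronic energy above the separated molecules at ωB97M-V/def2-TZVP//B3LYP-D3(BJ)/def2-SVP in the gas phase on path 3. Its ring closure comes with a reaction energy of -32.5 kcal/mol in electronic energy between the separate, relaxed molecules of the two sides at ωB97M-V/def2-TZVP//B3LYP-D3(BJ)/def2-SVP in the gas phase on path 3.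

Path 1 makes the bonds of path 2. Its saddle point shows 2.16 Å for C5-C9 and 2.27 Å for N8-C3 at the transition state of path 1. C5-C9 stands at 40% of its change in bond order, and N8-C3 stands at 33% of its change in bond order. Path 1 has a barrier of 18.3 kcal/mol in electronic energy above the separated molecules at ωB97M-V/def2-TZVP//B3LYP-D3(BJ)/def2-SVP in the gas phase on path 1. Its ring closure comes with a reaction energy of -33.3 kcal/mol in electronic energy between the separate, relaxed molecules of the two sides at ωB97M-V/def2-TZVP//B3LYP-D3(BJ)/def2-SVP in the gas phase on path 1.

Now the paths side by side. Across the four, the calculation finds a range of 2.1 kcal/mol between the lowest and the highest value of the barrier in electronic energy above the separated molecules at ωB97M-V/def2-TZVP//B3LYP-D3(BJ)/def2-SVP in the gas phase in the series. Paths 2 and 1 share their bonds, and the barrier in electronic energy above the separated molecules at ωB97M-V/def2-TZVP//B3LYP-D3(BJ)/def2-SVP in the gas phase of path 1 and that of path 2 lie 0.9 kcal/mol apart, which counts as about the same. Path 2 and path 1 lie too close to name a winner. Turning to the other pairing of ends, from path 2 to path 4 the barrier in electronic energy above the separated molecules at ωB97M-V/def2-TZVP//B3LYP-D3(BJ)/def2-SVP in the gas phase goes up by 1.3 kcal/mol, from 17.4 kcal/mol to 18.7 kcal/mol. Path 3 goes beside path 2 as well: from path 2 to path 3 the barrier in electronic energy above the separated molecules at ωB97M-V/def2-TZVP//B3LYP-D3(BJ)/def2-SVP in the gas phase goes up by 2.1 kcal/mol, from 17.4 kcal/mol to 19.5 kcal/mol. Across the two pairings, the barrier in electronic energy above the separated molecules at ωB97M-V/def2-TZVP//B3LYP-D3(BJ)/def2-SVP in the gas phase on path 1, 18.3 kcal/mol, and that on path 4, 18.7 kcal/mol, are about the same. For path 3 beside path 1, the barrier in electronic energy above the separated molecules at ωB97M-V/def2-TZVP//B3LYP-D3(BJ)/def2-SVP in the gas phase on path 1, 18.3 kcal/mol, is lower than that on path 3, 19.5 kcal/mol.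

What about the transition states themselves? Do the two new bonds of paths 4 and 3 stand apart in progress? At the transition state of path 4, N8-C9 and C5-C3 are about equally far along, and N8-C9 and C5-C3 are about equally far along at the transition state of path 3. And where do the four saddle points lie along their paths? The transition state is early in all four paths.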